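Question: for `C[C@H:9](CO[CH:7]=[O:1])[OH:6]>>C[C:9](CO[CH2:7][OH:1])=[O:6]`, where does the transition state lie on the path, how high is it, and in what sequence do the four bonds to hydrogen change?

The answer starts from the drawn structures. In the reactant `C[C@@H:9]([OH:6])CO[CH:7]=[O:1]`, C9 carries a methyl group, the hydrogen H9, the hydroxyl oxygen O6 with its hydrogen H6, and a methylene group. That methylene group is joined through an ether oxygen to the formyl carbon C7, which bears its own hydrogen and the doubly bonded oxygen O1. In the product `C[C:9](=[O:6])CO[CH2:7][OH:1]`, C9 is a ketone carbon, and C7 has become a saturated carbon with two hydrogens and a hydroxyl group. Four bonds to hydrogen must therefore change. C9-H9 breaks and C7-H9 forms, which moves H9 from carbon to carbon. O6-H6 breaks and O1-H6 forms, which moves H6 from oxygen to oxygen. Alongside, C9-O6 rises to a double bond and C7-O1 drops to a single bond. The reacting atoms C9, H9, C7, O1, H6 and O6 form a ring of six atoms at the transition state.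

What would one expect from these structures alone? The forecaster reasoned that the bond from C9 to H9 is strong and unpolarized. It reasoned that the formyl carbon would accept H9 only poorly until its oxygen carries a proton. The forecaster therefore expected H6 to arrive on O1 while H9 would still be held by C9, so that the path should run in two stages through a single transition state, proton and then hydride. The forecaster thought the exchange of alcohol and ester for ketone and hemiacetal should cost or yield little energy, so it expected a central transition state. With no catalyst at hand, the forecaster expected a costly transfer and guessed the barrier accordingly.

Now the path itself, from the reactant end to the product end. Two conventions are needed: the level is B3LYP-D3(BJ)/def2-SVP in the gas phase and the energies are given in electronic energy, unless something else is named; a barrier is counted from the minimum at the reactant end of the path, and the bond orders are of Wiberg's kind, in the IAO basis.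

The place to look at is the middle of the stretch, where both hydrogens stand between their two partners: at 50% of the stretch of the path in which the bonds change the electronic energy at B3LYP-D3(BJ)/def2-SVP in the gas phase is 52.4 kcal/mol above the minimum at the reactant end of the path, with C7-H9 at 1.33 Å (bond order 0.53), O1-H6 at 1.20 Å (0.45), C9-H9 at 1.47 Å (0.36), O6-H6 at 1.21 Å (0.42). On the location of the saddle point, the transition state comes at 48% of the stretch of the path in which the bonds change. On its position: the blind forecast that the transition state would be central holds: judged by how far the bond changes have come, the transition state is central.

How do the two breaking bonds relate to each other? The calculation gives a plain answer: along the path C9-H9 and O6-H6 change together. On the sequence of the two forming bonds: the blind forecast that O1-H6 would change before C7-H9 along the path stays open: the calculation does not settle it. On the shape of the path: the forecast that the path would run in two stages does not hold: along the path the bonds change in one stage.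

What remains to look at is the product end, with an eye on H9 and H6 and their partners there: at 97% of the stretch of the path in which the bonds change the electronic energy at B3LYP-D3(BJ)/def2-SVP in the gas phase is 27.2 kcal/mol above the minimum at the reactant end of the path, with C7-H9 at 1.14 Å (bond order 0.89), O1-H6 at 0.98 Å (0.75), C9-H9 at 2.10 Å (0.03), O6-H6 at 1.61 Å (0.12). At this level that point, though not yet the relaxed product, lies uphill of the forecaster's guess that the exchange would cost or yield little energy.

How high is the saddle point? The calculation gives a barrier of 52.7 kcal/mol in electronic energy above the minimum at the reactant end of the path at B3LYP-D3(BJ)/def2-SVP in the gas phase. Beside it, on the same geometries, the calculation gives a barrier of 55.9 kcal/mol in electronic energy above the minimum at the reactant end of the path at ωB97M-V/def2-TZVP//B3LYP-D3(BJ)/def2-SVP in the gas phase. On the height: the blind forecast of 45.0 kcal/mol for the barrier in electronic energy above the minimum at the reactant end of the path at B3LYP-D3(BJ)/def2-SVP in the gas phase came out 7.7 kcal/mol too low.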